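Look first at what is drawn. The nitrile oxide `COc1ccc([C:4]#[N+:3][O-:6])cc1` has a carbon, C4, joined to N3, and N3 carries the oxygen O6; an aryl ring sits on C4. The alkyne `N#C[C:1]#[C:9]C#N` has two carbons, C1 and C9, and each holds one cyano group. Written out, the reaction is `COc1ccc([C:4]#[N+:3][O-:6])cc1.N#C[C:1]#[C:9]C#N>>COc1ccc(-[c:4]2[n:3][o:6][c:9](C#N)[c:1]2C#N)cc1`. C4-C1 forms and O6-C9 forms, and the two ends close up into a five-membered ring that holds C4, N3, O6, C9 and C1.

The second reaction starts from `[O-:6][N+:3]#[C:4]c1ccc(F)cc1` and meets the same alkyne. The one change is the group on C4: 4-methoxyphenyl in one member, 4-fluorophenyl in the other. The methoxy group or the fluorine sits on the opposite side of the aryl ring from C4, on no atom that gains a bond and next to none.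

The forecaster reasoned that the two cyano groups would make the alkyne hungry for electrons from the nitrile oxide. It reasoned that the methoxy group would push electrons through the ring into the dipole. The fluorine was thought to leave the dipole less rich in electrons. The forecaster judged that the ring would weaken the effect of either group. The forecaster expected the 4-methoxyphenyl member to have the lower barrier, and it guessed a size for the gap.

Here the level is ωB97M-V/def2-TZVP//B3LYP-D3(BJ)/def2-SVP in the gas phase, energies are told in electronic energy and a barrier is measured from the separated molecules, save where something else is named. As to the order of the two members, the blind forecast that the 4-methoxyphenyl member would have the lower barrier holds: the barrier in electronic energy above the separated molecules at ωB97M-V/def2-TZVP//B3LYP-D3(BJ)/def2-SVP in the gas phase for the 4-methoxyphenyl member, 8.5 kcal/mol, is lower than that for the 4-fluorophenyl member, 9.8 kcal/mol. The blind forecast of 1.4 kcal/mol for the gap by which the 4-methoxyphenyl member would lie below the other, both barriers taken in electronic energy above the separated molecules at ωB97M-V/def2-TZVP//B3LYP-D3(BJ)/def2-SVP in the gas phase, came out 0.1 kcal/mol too large, which counts as a hit. Straight from the two barriers, the barrier in electronic energy above the separated molecules at ωB97M-V/def2-TZVP//B3LYP-D3(BJ)/def2-SVP in the gas phase of the 4-fluorophenyl member lies 1.3 kcal/mol above that of the 4-methoxyphenyl member.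

Now to the transition state of each member. The aryl ring sits on C4. The bond to ask about next is C4-C1, then O6-C9. Bond orders are Wiberg bond orders in the IAO basis and charges are IAO charges, at B3LYP-D3(BJ)/def2-SVP. The transition state is early in both members. Looking at the two new bonds, O6-C9 and C4-C1 are about equally far along at the transition state of the 4-methoxyphenyl member. Turning to the other member, at the transition state of the 4-fluorophenyl member, C4-C1 and O6-C9 are about equally far along. Set side by side, the two members are about the same in the share of its change in bond order that C4-C1 has made, the share of its change in bond order that O6-C9 has made, the charge on C4, the charge on O6, the charge on C1 and the charge on C9, all at the transition state.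

In each product C1 and C9 still carry their cyano groups, and C4 still carries its aryl ring. At the end of the path, the reaction energy in electronic energy between the separate, relaxed molecules of the two sides at ωB97M-V/def2-TZVP//B3LYP-D3(BJ)/def2-SVP in the gas phase for the 4-methoxyphenyl member, -83.0 kcal/mol, and that for the 4-fluorophenyl member, -82.6 kcal/mol, are about the same. Finally, the barrier in electronic energy above the separated molecules at B3LYP-D3(BJ)/def2-SVP in the gas phase for the 4-methoxyphenyl member, 6.3 kcal/mol, is lower than that for the 4-fluorophenyl member, 7.7 kcal/mol.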